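Let us start with the two drawings on the board: `O[C@@H:13]1[CH2:12][O:9][CH2:10][CH2:6]1>>O/[CH:13]=[CH:6]\[CH3:10].[O:9]=[CH2:12]`, and next to it `[H]/N=[C:5](/[CH2:4][CH:14]=O)[CH2:3]C>>N=[C:5]=[CH2:4].C[CH2:3][CH:14]=O`. We call them the first reaction and the second reaction, in that order. Which barrier stands higher, the one for splitting the hydroxy-bearing five-membered ring into an enol and formaldehyde or the one for pulling propanal out of the open-chain imine and leaving a ketenimine, and what happens to the gap between them on the way from electronic energy to free energy?

Take the left-hand molecule of the first reaction. It is a saturated five-membered ring with one oxygen in it, O9, and four carbons. Walking around the ring we meet C13, C12, O9, C10, C6 and then C13 again. C13 bears a hydroxy group and one hydrogen, and the drawing gives it a defined configuration. C12 and C10 are the two methylene carbons that flank the ring oxygen. C6 is a methylene carbon too, and we call one of its two hydrogens H6. With the hydroxy oxygen counted, that makes six heavy atoms.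

Now the bonds. C6 and C10 are neighbours in the ring. C6-H6 breaks and C10-H6 forms. C10-O9 breaks and C13-C12 breaks too, so the ring is open at two places and comes apart into two fragments. C13-C6 rises to a double bond, and O9-C12 rises to a double bond. That is one bond formed, three broken and two raised to double bonds. At the transition state the reacting atoms form a ring of six: H6, C6, C13, C12, O9, C10.

Two molecules stand on the right-hand side. C12 and O9 leave as formaldehyde, with a carbonyl group that the ring did not have. The other product is the three-carbon chain C13, C6, C10. C13 still bears its hydroxy group and is now doubly bonded to C6, and C10 has become a methyl group by taking up H6. This product is an enol, a hydroxy group on a double bond, and the drawing puts the hydroxy group and the methyl group on the same side of that double bond. The defined configuration at C13 is gone, the ring is gone, and the ether oxygen has become a carbonyl oxygen.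

The left-hand molecule of the second reaction has no ring. It is an open chain of five carbons, seven heavy atoms once the nitrogen and the oxygen are counted. Reading along the chain from the aldehyde end we pass C14, the formyl carbon with its oxygen and hydrogen, then the methylene C4, then C5, which carries a doubly bonded nitrogen with one hydrogen on it, then the methylene C3, and finally an unlabelled methyl group. C5 is thus an imine carbon standing between an ethyl group and a methylene that leads to the aldehyde.

Here C3-C14 forms, C4-C14 breaks and C3-C5 breaks, and C4-C5 rises to a double bond. That is one bond formed, two broken and one raised to a double bond. At the transition state the reacting atoms form a ring of four, all of them carbon: C3, C5, C4, C14. What leaves the imine is the pair C3 and C14, now bonded to each other in propanal, whose aldehyde group comes through intact. What stays is C5 and C4 with the nitrogen, a chain of three heavy atoms with two adjacent double bonds, a ketenimine that keeps its hydrogen on nitrogen.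

Now we hold the drawings against each other. Each right-hand side contains an aldehyde, formaldehyde in one and propanal in the other, and each contains a new carbon-carbon double bond. They part in where the aldehyde comes from: in the first reaction it is made out of the ring ether, in the second reaction it is carried over from the start. They part in the atoms of the reacting ring too: the first reaction has an oxygen there, the second reaction has carbons alone. One begins as a ring and the other as a chain, and one ends with an enol and the other with a ketenimine. The hydroxy group, the imine nitrogen and the formyl oxygen are bystanders: none of their bonds is among those that form or break.

Read across the board, one or more of the bonds that form or break in the first reaction end at a hydrogen atom, in the second reaction none does; both start from one molecule and end as more than one; the two are paired because their electronic barriers lie within 5.0 kcal/mol, their heavy atoms within three, they share no molecule and are not of one class.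

Each barrier is counted from the minimum at the reactant end of the path; all stand at ωB97M-V/def2-TZVP on geometries from B3LYP-D3(BJ)/def2-SVP in the gas phase. Zero-point and thermal terms come from a frequency calculation at B3LYP-D3(BJ)/def2-SVP, at 298.15 K.

The barrier of the first reaction, kind by kind, in kcal/mol: 90.7 (electronic energy), 84.8 (with zero-point energy), 85.1 (enthalpy), 84.8 (free energy, harmonic, 1 atm), 84.7 (free energy, low modes after Grimme, 1 M).

For the second reaction, in kcal/mol: 93.2 in electronic energy, 89.3 with zero-point energy, 89.3 as an enthalpy, 89.7 as a free energy (harmonic, 1 atm), 89.6 as a free energy (low modes after Grimme, 1 M).

Moving the standard state from 1 atm to 1 M leaves both free-energy barriers as they are: in each reaction one species goes in and one saddle point comes out. What is left of the last step once the standard state is set aside, about -0.1 in the first reaction and about 0.0 kcal/mol in the second, is the low modes' treatment after Grimme.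

The second reaction's barrier is the higher in both: by 2.5 kcal/mol in electronic energy and by 4.9 kcal/mol in free energy (low modes after Grimme, 1 M), a gap wider by 2.4 kcal/mol. Zero-point energy changes the first reaction's barrier less the second's by -2.0, the step to enthalpy by +0.3, the step to free energy by -0.7 and the last step by 0.0 kcal/mol: -2.4 kcal/mol in all, from -2.5 kcal/mol in electronic energy to -4.9 kcal/mol in free energy (low modes after Grimme, 1 M); a plus raises the first reaction's barrier against the second's. Of the four steps zero-point energy moves the gap most; in 81 of every 100 pairs of this kind (a hydrogen at the changing bonds in one reaction alone; both from one molecule to more than one) drawn as this one is, computed alike, in which one step leads at all, the same step leads. Zero-point energy shifts the first reaction's barrier by -5.9 and the second reaction's by -3.9 kcal/mol; 2.0 kcal/mol lies between the two steps, and the lower one is the first reaction's.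

C6-H6 sits on the ring of the hydroxy compound, at the methylene carbon between C13 and C10. Counting along the drawn hydrogens, above 2,500 cm-1 the first reaction has eight modes in the reactant and seven at the saddle point, the second nine and nine; in both the first count equals the number of bonds to hydrogen atoms; in the first reaction one bond to hydrogen breaks, C6-H6, and one such mode is missing at the saddle point; in the second reaction none breaks and none is missing. Splitting the hydrogen stretches from everything else, the modes above 2,500 cm-1 move the first reaction's barrier by -4.9 and the second's by 0.0 kcal/mol: the first reaction's part is the lower by 4.9 kcal/mol; all other modes together move the first's by -1.0 and the second's by -3.9 kcal/mol. Back at the hydroxy ring and the imine chain, as in 82 of 100 pairs of this kind, the reaction with a hydrogen among the atoms whose bonds form or break has the lower zero-point step; this share is counted over all pairs of the kind, and asks only which zero-point step is the lower. The modes above 2,500 cm-1 are the stretches of the bonds to hydrogen; in the first reaction the hydrogen whose bond breaks has no such stretch at the saddle point, and that stretch's zero-point energy comes off the barrier; all other modes together take back 2.9 kcal/mol of the 4.9 kcal/mol that the modes above 2,500 cm-1 put between the two zero-point steps.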